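`CC(C)/[CH:7]=[S+:4]/[O-:6].C/[CH:3]=[CH:1]/c1ccoc1>>CC(C)[C@@H:7]1[S:4][O:6][C@@H:3](C)[C@@H:1]1c1ccoc1`

`CC(C)/[CH:7]=[S+:4]/[O-:6].CC/[CH:1]=[CH:3]/C>>CC[C@H:1]1[C@@H:7](C(C)C)[S:4][O:6][C@@H:3]1C`

The two reactions drawn here belong to one class: read from left to right, each is a 1,3-dipolar cycloaddition of a sulfine (a thiocarbonyl oxide) to an alkene.

The single change between the two structures sits on C1 of the alkene: the 3-furyl member carries a 3-furyl group there, the ethyl member an ethyl group. The 3-furyl group is a furan ring, four carbons and one oxygen, joined to C1 through a ring carbon that has no bond to the ring oxygen; the ethyl group is a plain two-carbon chain. C1 gains a new bond, and the changed group stands directly on it. Everything else is shared. The sulfine is the same in both members: C7 carries an isopropyl group and one hydrogen and is double-bonded to S4, S4 has the formal positive charge, and O6, bonded to S4, has the formal negative charge. The other alkene carbon, C3, carries a methyl group and is double-bonded to C1. In both members two bonds form, C7-C1 and O6-C3, and no bond breaks outright as drawn: C7-S4 drops to a single bond, and C1-C3 drops to a single bond. Each product is a neutral five-membered ring running C7, S4, O6, C3, C1 and back to C7, with the isopropyl group on C7 and the methyl group on C3.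

Both media are asked on one set of geometries, optimised in the gas phase; gaps of 1.0 kcal/mol or less are left uncalled; the zero of both barriers is the separated molecules; the kind of energy and the level stay the same throughout: electronic energy, at B3LYP-D3(BJ)/def2-SVP.

For the 3-furyl member the barrier in the gas phase is 5.6 kcal/mol, for the ethyl member it is 8.1 kcal/mol; the 3-furyl member's is the lower by 2.5 kcal/mol.

In a conductor-like polarizable continuum model of acetonitrile the calculation gives 8.6 kcal/mol for the 3-furyl member and 10.0 kcal/mol for the ethyl member: the 3-furyl member has the lower one, by 1.4 kcal/mol.

The 3-furyl member's barrier moves by +3.0 kcal/mol from the gas phase to the conductor-like model of acetonitrile, the ethyl member's by +1.9 kcal/mol; with its sign, as the ethyl member's barrier less the 3-furyl member's, the gap reads +2.5 kcal/mol and then +1.4 kcal/mol: a move of 1.1 kcal/mol.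

Over 436 counted pairs, made of 356 reactions of this class, the same change of medium moves a barrier by 2.2 kcal/mol in the median and a pair's gap by 0.7 kcal/mol, sizes without sign; eight of ten gaps move by 1.1 kcal/mol or less; counted over the 297 pairs whose gap is called in the gas phase: the same order in the conductor-like model of acetonitrile in 252, the other order in none, too close to call in 45; this pair is among those counted.

When a further pair of the class is taken up, the gap in the gas phase carries over to the conductor-like model of acetonitrile as it is, within 1.1 kcal/mol in eight cases of ten; a barrier by itself moves by 2.2 kcal/mol in the median, at least twice as far as a gap (0.7 kcal/mol); the 1.1 kcal/mol comes from the spread of the gaps' moves and holds nothing of the error of the continuum model.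

With 1.1 kcal/mol, the move of this pair's gap lies within the 1.1 kcal/mol that eight of ten keep; the 3-furyl member has the lower barrier in the gas phase and in the conductor-like model of acetonitrile alike: the order holds.

How often such an estimate holds was counted on some computed cases of the class; for further cases it may hold less often.

Oxidised sulfur needs a larger basis than def2-SVP. Outside that comparison, on the same geometries, the more reliable ωB97M-V/def2-TZVP gives gas-phase barriers of 16.8 kcal/mol for the 3-furyl member and 19.3 kcal/mol for the ethyl member.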